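I start with what is drawn. One reaction is `c1ccc([C:8]#[N+:7][CH2-:3])cc1.COC[C:1]#[CH:6]>>COC[C:1]1=[CH:6][C:8](c2ccccc2)=[N:7][CH2:3]1`. The other is `c1ccc([C:8]#[N+:7][CH2-:3])cc1.c1csc([C:1]#[CH:6])c1>>c1ccc([C:8]2=[N:7][CH2:3][C:1](c3cccs3)=[CH:6]2)cc1`. The partner with the phenyl group is common to both. In it C8 carries the phenyl ring, N7 sits between C8 and C3, and C3 is a methylene end. The alkyne is what changes. Its terminal carbon C6 carries a hydrogen in both members. Its inner carbon C1 carries the methoxymethyl group in one member and the 2-thienyl group in the other. Two bonds must form, C8-C6 and C3-C1. The drawn product holds a five-membered ring. I commit to this much: the varied group stands directly on C1, an atom that gains a bond.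

Before any number, I turn to a blind forecast made from the structures. The forecaster reasoned that the barrier would depend mainly on how well the alkyne accepts electron density and how well the group on C1 carries developing charge. It reasoned that the 2-thienyl ring would conjugate with the triple bond and lower its empty orbital. That ring should also delocalize charge at C1. The methoxymethyl group should offer a mild inductive pull through its saturated carbon and no delocalization. The forecaster expected the 2-thienyl member to have the lower barrier. It also guessed a size for the gap, the kind expected when an aryl group replaces an alkyl group on such a partner.

What follows is electronic energy at ωB97M-V/def2-TZVP on geometries from B3LYP-D3(BJ)/def2-SVP in the gas phase, with each barrier counted from the separated molecules, wherever nothing else is named. On the order of the two members: the blind forecast that the 2-thienyl member would have the lower barrier does not hold: the barrier in electronic energy above the separated molecules at ωB97M-V/def2-TZVP//B3LYP-D3(BJ)/def2-SVP in the gas phase for the 2-thienyl member, 8.7 kcal/mol, is higher than that for the methoxymethyl member, 7.0 kcal/mol. The blind forecast of 3.0 kcal/mol for the gap by which the 2-thienyl member would lie below the other, both barriers taken in electronic energy above the separated molecules at ωB97M-V/def2-TZVP//B3LYP-D3(BJ)/def2-SVP in the gas phase, came out 4.7 kcal/mol too large. From one member to the other, the barrier in electronic energy above the separated molecules at ωB97M-V/def2-TZVP//B3LYP-D3(BJ)/def2-SVP in the gas phase of the 2-thienyl member lies 1.7 kcal/mol above that of the methoxymethyl member.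

Now I look at each member's transition state. Bond orders are Wiberg bond orders in the IAO basis and charges are IAO charges, at B3LYP-D3(BJ)/def2-SVP. How far along does each saddle point stand? The transition state is early in both members.

I take the bonds one at a time. The group stands on C1. The bond to ask about now is C3-C1. C3-C1 at the transition state of the 2-thienyl member, 2.66 Å, is longer than that bond at the transition state of the methoxymethyl member, 2.57 Å. Then I go to C8-C6, at the terminal carbon. C8-C6 at the transition state of the 2-thienyl member, 2.33 Å, is shorter than that bond at the transition state of the methoxymethyl member, 2.42 Å. Next I set the two forming bonds against each other inside one member. C8-C6 at the transition state of the methoxymethyl member, 2.42 Å, is shorter than C3-C1, 2.57 Å. I do the same for the thiophene-bearing partner. C8-C6 at the transition state of the 2-thienyl member, 2.33 Å, is shorter than C3-C1, 2.66 Å.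

Charges are next, and I begin at the methylene end. The charge on C3 at the transition state of the 2-thienyl member, -0.23 e, is more positive than that at the transition state of the methoxymethyl member, -0.26 e. Then I read the terminal alkyne carbon. The charge on C6 at the transition state of the 2-thienyl member, -0.21 e, is more positive than that at the transition state of the methoxymethyl member, -0.24 e. For the remaining two reacting carbons, the two members are about the same in the charge on C8 and the charge on C1, all at the transition state.

Where does the step end? The reaction energy in electronic energy between the separate, relaxed molecules of the two sides at ωB97M-V/def2-TZVP//B3LYP-D3(BJ)/def2-SVP in the gas phase for the methoxymethyl member, -97.9 kcal/mol, and that for the 2-thienyl member, -98.2 kcal/mol, are about the same.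

I also want the barriers from the method behind the geometries. The barrier in electronic energy above the separated molecules at B3LYP-D3(BJ)/def2-SVP in the gas phase for the methoxymethyl member, 4.1 kcal/mol, and that for the 2-thienyl member, 4.8 kcal/mol, are about the same.

One question remains for me. How does the barrier go with the C8-C6 distance at the transition state?

In this pair the lower barrier in electronic energy above the separated molecules at ωB97M-V/def2-TZVP//B3LYP-D3(BJ)/def2-SVP in the gas phase goes with the longer C8-C6 distance at the transition state.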